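How high a barrier stands between this ruthenium complex and its ring-closed product? The case is one step, from the ruthenium ethylidene complex holding an allyl rhodanine to the ruthenacyclobutane: `[Ru:4]<-1([Cl])([Cl])(<-[P:2](C2CCCCC2)(C2CCCCC2)C2CCCCC2)(=[CH:3]C)<-[CH2:1]=[CH:5]1CN1C(S/C(C1=O)=C\c1cc(OCC(O)=O)ccc1)=S>>[Ru:4]1([C@H:3](C)[CH2:1][C@H:5]1CN1C(=O)/C(SC1=S)=C/c1cc(OCC(O)=O)ccc1)([Cl])(<-[P:2](C1CCCCC1)(C1CCCCC1)C1CCCCC1)[Cl]`. The step is the closure of a four-membered ring from a ruthenium carbene and a bound alkene. In the starting complex Ru4 carries tricyclohexylphosphine and two chloride ligands. The same metal carries the ethylidene unit, in which the carbene carbon C3 bears a methyl group, and it holds the terminal alkene of C1 and C5. C1 is the methylene end of that alkene, and C5 bears a methylene link to the nitrogen of a rhodanine ring. This five-membered ring has a carbonyl and a thione beside that nitrogen, and its benzylidene arm ends in an aryl ring with an oxyacetic acid group.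

The source of energies and coordinates is OrbMol v2, a neural network potential; OrbMol v2 aims to copy ωB97M-V/def2-TZVPD, and a small network trained at that level on like steps corrected both geometries and energies. The complex was computed as a singlet at all three points. As drawn, C3-C1 forms; the side-on hold of the alkene gives way to a bond from C5 to Ru4. The new ring thus contains Ru4, C3, C1 and C5, with the methyl group on C3 and the rhodanine side chain on C5, and the end structure has defined stereocentres at both carbons. At the end C1 is within reach of Ru4, a contact that is not drawn.

The drawing leaves several questions open. How far apart are C3 and C1 as the ring shuts? C3-C1 goes from 2.09 Å in the transition structure to 1.60 Å in the second minimum. What becomes of the old alkene link? C5-C1 stands at 1.41 Å in the transition state, against 1.36 Å in the first minimum and 1.56 Å in the second minimum. Does the carbene carbon loosen its hold on the metal? Ru4-C3 stands at 1.85 Å at the saddle point, against 1.81 Å in the first minimum and 1.95 Å in the second minimum. How does C5 settle onto Ru4? Ru4-C5 is 2.13 Å at the transition state and 1.96 Å in the second minimum. And the ring carbon C1, which the end structure leaves without a drawn bond to the metal? Ru4-C1 goes from 2.26 Å at the saddle point to 2.21 Å in the second minimum. What happens to the phosphine? In the first minimum Ru4-P2 is 2.36 Å, at the transition state 2.41 Å, in the second minimum 2.41 Å. How does the angle at the metal respond? The angle C3-Ru4-C5 passes from 111° through 98° in the transition state to 88°.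

The energies complete the walk. Barriers count from the starting minimum, in gas-phase electronic energy. The closure has a 1.9 kcal/mol barrier. One starting conformer stands behind the barrier. Does the closed ring lie below the open complex? The end lies 1.2 kcal/mol below the start. Is the barrier large beside the error of the method? One barrier of the step, forward or back, lies near the error of the method. One further term stands apart from these figures: zero-point energy is left out of the electronic energies. The remaining steps of the cycle were not calculated.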